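What did the forecaster have to go on? The structures, the list of bonds that change, the level and the medium, and no number from any calculation. The reactant is `C[C@@H:6]([OH:5])[O:4][CH2:1]N`, and the products are `C[CH:6]=[O:4]` and `N[CH2:1][OH:5]`.

What can anyone read off these drawings? C6 carries a methyl group, the hydroxyl oxygen O5 and the ether oxygen O4. O4 is bonded to the methylene carbon C1, and C1 carries the amino group. Between reactant and products C1-O5 forms, C1-O4 breaks and C6-O5 breaks. O5 keeps its hydrogen in both pictures. The reacting atoms C1, O4, C6 and O5 make a ring of four atoms at the transition state.

How high did the forecaster put the barrier? The forecaster reasoned that a four-centre shift of an oxygen should be costly in a cramped ring. It reasoned that the amino group would feed its lone pair into C1, so that the ether bond could stretch at a tolerable price. The forecaster thought that C6 would take on carbonyl character readily when its hydroxyl oxygen leaves. The forecaster pictured a polar transition state, and it expected these two helps to bring the barrier below that of a purely neutral shift.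

What did it expect of the geometry? The forecaster expected both bonds at C1 to be stretched to intermediate distances, and it guessed that the forming bond would be the longer of the two. The forecaster concluded that the carbonyl would be only partly made, so that the transition state should be central.

What does the saddle point look like? The calculation gives 2.46 Å for C1-O5 and 2.43 Å for C1-O4 and 1.54 Å for C6-O5 at the transition state. For the two oxygens of the old hemiacetal carbon, C1-O4 at the transition state, 2.43 Å, is longer than C6-O5, 1.54 Å.

How are bond orders meant here? A note on the scheme: the bond orders are of Wiberg's kind, in the IAO basis and the charges are IAO charges, at B3LYP-D3(BJ)/def2-SVP on the data set's geometries. The calculation gives C1-O5 with a bond order of 0.14 at the transition state and C1-O4 with a bond order of 0.21. At C6 it gives C6-O5 with a bond order of 0.76 and C6-O4 with a bond order of 1.24.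

How far has each bond come? In shares of the change: C1-O4 stands at 78% of its change in bond order, and C6-O5 stands at 23% of its change in bond order. For the new bond, C1-O5 stands at 14% of its change in bond order. Over the set, on average the three forming and breaking bonds stand at 38% of their change in bond order, and the calculation gives a synchronicity of 0.48 at the transition state.

Where does the charge sit in the ring? The calculation puts 0.01 e on C1 at the transition state and -0.71 e on O4. On the other two ring atoms it puts 0.30 e on C6 and -0.59 e on O5.

How are the energies counted? The convention is this: unless something else is named, an energy here is an electronic energy at B3LYP-D3/TZVP in the gas phase, and a barrier is counted from the reactant as the data set optimised it on its own. The energies are the RGD1 data set's own, at B3LYP-D3/TZVP; the set assigned the saddle point to this reaction with a trained classifier and reports no path followed from it at a DFT level; bond orders and charges are ours, at B3LYP-D3(BJ)/def2-SVP on the data set's geometries.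

How high is the climb? The calculation gives a barrier of 47.6 kcal/mol in electronic energy at B3LYP-D3/TZVP in the gas phase (above the reactant as the data set optimised it on its own). Between the two sides it gives a reaction energy of 6.7 kcal/mol in electronic energy at B3LYP-D3/TZVP in the gas phase (between the molecules of the two sides, each as the data set optimised it on its own). For the back reaction it gives a reverse barrier of 40.9 kcal/mol in electronic energy at B3LYP-D3/TZVP in the gas phase (above the separate products, each as the data set optimised it on its own).

What became of the guesses? On the height: the blind forecast of 35.0 kcal/mol for the barrier in electronic energy at B3LYP-D3/TZVP in the gas phase (above the reactant as the data set optimised it on its own) came out 12.6 kcal/mol too low. On the new bond at C1: the blind forecast of 2.05 Å for C1-O5 at the transition state came out 0.41 Å too short. On the ether bond: the forecast of 1.95 Å for C1-O4 came out 0.48 Å too short. On where the saddle point stands: the blind forecast that the transition state would be central does not hold: the saddle point is early.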